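Which bonds change in `O=[N+]([O-])c1cccc(/[CH:4]=[CH:2]\[CH2:1][N:3]=[N+:8]=[N-:6])c1>>O=[N+]([O-])c1cccc([C@H:4]([N:6]=[N+:8]=[N-:3])[CH:2]=[CH2:1])c1`, and what stands at the reacting atoms on each side?

N6-C4 has to be made and N3-C1 has to be broken.

The step drawn here, read from left to right, is a [3,3]-sigmatropic shift of an allylic azide (Winstein rearrangement).

The reactant is built on a three-carbon chain, C1, C2 and C4, in which C1 is a methylene carbon bearing the azide group through N3. The double bond of the chain lies between C2 and C4, each of which carries one hydrogen. The nitrophenyl ring stands on C4, cis to C1 across that double bond, and its nitro group is meta to C4. In the azide group of the reactant, N3 is the nitrogen bonded to carbon, N8 is the central nitrogen with the formal positive charge, and N6 is the terminal nitrogen with the formal negative charge.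

The product is an isomer of the reactant. C4 is a saturated carbon with four different partners: one hydrogen, the nitrophenyl ring, C2 and N6. It is a stereocentre, and the drawing gives one configuration at it. C1-C2 rises to a double bond and C2-C4 drops to a single bond, which makes C1 the methylene end of a vinyl group on C4. In the azide group of the product, N6 is the nitrogen bonded to carbon, N8 is the central nitrogen with the formal positive charge, and N3 is the terminal nitrogen with the formal negative charge.

Both levels are run on one set of geometries, from B3LYP-D3(BJ)/def2-SVP; the energies are electronic, in the gas phase; reaction energies are differences between the reactant and the product, each at its lowest located minimum.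

This step's reaction energy reads 2.5 kcal/mol at B3LYP-D3(BJ)/def2-SVP and 0.2 kcal/mol at ωB97M-V/def2-TZVP, a shift of -2.3 kcal/mol.

Over 108 counted steps of this class, the shift has a median of -1.6 kcal/mol, eight of ten from -2.5 kcal/mol to -0.5 kcal/mol; this step is among those counted and lies inside that span.

On a further step of the class, its reaction energy at B3LYP-D3(BJ)/def2-SVP less 1.6 kcal/mol stands for the one at ωB97M-V/def2-TZVP, usually to within 1.1 kcal/mol, that span's farthest reach from its median; what the margin covers is the shift's spread among the counted steps, not the error of either level.

For this step the rule yields 2.5 kcal/mol less 1.6 kcal/mol, that is 0.9 kcal/mol; the calculation at ωB97M-V/def2-TZVP has 0.2 kcal/mol; the difference, 0.7 kcal/mol, is inside the margin.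

How often such an estimate holds was counted on some computed cases of the class; for further cases it may hold less often.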